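In `COC(=O)[C@:6]12C[C@](C)(CO)[C@H:7]([CH:1]=[CH:8]1)[O:9][C:2]2=O>>COC(=O)[C:6]1=[CH:8][CH:1]=[CH:7][C@@](C)(CO)C1.O=[C:2]=[O:9]`, a methyl ester group sits on C6, a hydrogen sits on C7, and C7 stands next to a quaternary carbon that carries a methyl and a hydroxymethyl group. The step drawn here, read from left to right, is a retro-Diels-Alder loss of carbon dioxide from the bicyclic adduct of a 2-pyrone and an alkene. The reactant is a bicyclic lactone in which C6 and C7 are the two bridgeheads, joined by three bridges of two atoms each. One bridge is the lactone link, with the carbonyl carbon C2 bonded to C6 and the ring oxygen O9 bonded to C7. A second bridge is the pair C8 and C1, joined by a double bond. The third consists of a methylene group and the quaternary carbon. Any two bridges make a six-membered ring with the bridgeheads. The product side holds two separate molecules. One is a six-membered carbocycle with two double bonds, and the other is carbon dioxide, built from C2, O9 and the carbonyl oxygen of the lactone. Two bonds break: C6-C2 and C7-O9. No bond forms between atoms that are unbonded on the reactant side. In the carbocycle, C6-C8 rises to a double bond, C1-C7 rises to a double bond, and C8-C1 drops to a single bond. In the departing fragment, O9-C2 rises to a double bond. The four carbons C6, C8, C1 and C7 make up the diene of the product, and the ester group stands at its end on C6. Each reaction energy is the difference between the separate, relaxed molecules of the two sides: what the product side has, less what the reactant side has; the class is one in which one molecule becomes two; energies, geometries and harmonic frequencies alike come from B3LYP-D3(BJ)/def2-SVP, gas phase; each species counts as an ideal gas at 1 atm, 298.15 K. For this step the calculation gives a reaction energy of -9.0 kcal/mol in electronic energy and of -24.1 kcal/mol in free energy: its correction is -15.1 kcal/mol. -13.1 kcal/mol is the entropy term by itself: splitting one molecule into two trades vibration for translation and rotation; the rest of the correction, -2.0 kcal/mol, is zero-point energy and thermal enthalpy. Whatever the class, over 8,144 computed steps in which one molecule becomes two, the largest with 24 non-hydrogen atoms, the median correction is -15.1 kcal/mol, four in five from -17.1 kcal/mol to -13.3 kcal/mol; for a step whose class is not counted, that gives: electronic reaction energy less 15.1 kcal/mol, margin 2.0 kcal/mol. The margin is too narrow for some kinds of splitting, though, which take off about 18 kcal/mol. In this one class 384 steps are counted: median correction -15.2 kcal/mol, four fifths of them between -15.6 kcal/mol and -14.8 kcal/mol; this step lies inside that range. To estimate the reaction energy in free energy of a further step of this class, take 15.2 kcal/mol off its electronic reaction energy and allow 0.4 kcal/mol, as far as that range reaches from the median; both margins are on the correction between the two kinds of energy, neither on the level's own error. For this step the coarser estimate, -24.1 kcal/mol, meets the computed value to the tenth. The class's rule, worked likewise: -9.0 kcal/mol less 15.2 kcal/mol gives -24.2 kcal/mol, 0.1 kcal/mol from the computed -24.1 kcal/mol, inside the class's margin of 0.4 kcal/mol; here the coarser rule comes nearer.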